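`c1ccc([N+:2](=[CH2:5])[O-:9])cc1.C/[CH:8]=[CH:7]\OC(F)(F)F`

Five atoms make up the ring in which the bonds change: C5, N2 and O9 on one partner, C7 and C8 on the other. The step as drawn is `c1ccc([N+:2](=[CH2:5])[O-:9])cc1.C/[CH:8]=[CH:7]\OC(F)(F)F>>C[C@@H:8]1[O:9][N:2](c2ccccc2)[CH2:5][C@@H:7]1OC(F)(F)F`.

As drawn, from left to right, this step is a 1,3-dipolar cycloaddition of a nitrone to an alkene.

In `[CH2:5]=[N+:2]([O-:9])c1ccccc1`, N2 carries a phenyl ring and a formal positive charge, C5 is a methylene end doubly bonded to N2, and O9 is singly bonded to N2 and bears a formal negative charge. In `C/[CH:8]=[CH:7]\OC(F)(F)F`, C7 and C8 share the double bond; C8 bears a methyl group and C7 bears a trifluoromethoxy group through its oxygen.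

Two bonds form, C5-C7 and O9-C8, and they close the ring of `C[C@@H:8]1[O:9][N:2](c2ccccc2)[CH2:5][C@@H:7]1OC(F)(F)F`, in which C8 is joined to O9, O9 to N2, N2 to C5, C5 to C7 and C7 back to C8. C5-N2 drops to a single bond, and C7-C8 drops to a single bond. The phenyl ring, the methyl group and the trifluoromethoxy group all stand outside the new ring, and C7 and C8 each carry four different substituents there. The transition state has the endo shape, with methyl as the reference group.

Two conventions apply to all that comes next. Unless something else is named, an energy here is an electronic energy at B3LYP-D3(BJ)/def2-SVP in the gas phase and a barrier is counted from the complex of the two partners. By bond order is meant the Wiberg bond order in the IAO basis.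

Where on the way does the transition state lie? The transition state comes at 47% of the stretch of the path in which the bonds change.

At the saddle point, how long are C5-C7 and O9-C8, and what bond orders do they carry? Once 47% of the stretch of the path in which the bonds change lies behind, the electronic energy at B3LYP-D3(BJ)/def2-SVP in the gas phase has come to 14.8 kcal/mol above the complex of the two partners; C5-C7 measures 2.16 Å (bond order 0.38), O9-C8 measures 2.20 Å (0.30).

How high is the barrier? The step carries a 14.8 kcal/mol barrier at B3LYP-D3(BJ)/def2-SVP in the gas phase, in electronic energy, above the complex of the two partners. Beside it the calculation places an 18.1 kcal/mol barrier at ωB97M-V/def2-TZVP//B3LYP-D3(BJ)/def2-SVP in the gas phase, in electronic energy, above the complex of the two partners.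

How far along is the transition state by its bond changes? Judged by how far the bond changes have come at the transition state, 35% on average (under 40% early, over 60% late), the transition state is early; the per cent of the stretch says where it lies on the way, which is another measure.

The path has a single stage. What do C5-C7 and O9-C8 measure toward the close of the stretch in which the bonds change, and where does the energy stand? Once 97% of the stretch of the path in which the bonds change lies behind, the electronic energy at B3LYP-D3(BJ)/def2-SVP in the gas phase has come to 17.8 kcal/mol below the complex of the two partners; C5-C7 measures 1.58 Å (bond order 0.94), O9-C8 measures 1.65 Å (0.82).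

The point at 97% of that stretch is not the path's end: its energy stands 9.2 kcal/mol above the minimum at the product end of the path. The step comes with a reaction energy of -27.0 kcal/mol at B3LYP-D3(BJ)/def2-SVP in the gas phase, in electronic energy, between the minima at the two ends of the path.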